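`[CH:6]#[N+:1][CH2-:5].C[C:3](C)=[CH:9]C=O>>C[C:3]1(C)[CH2:5][N:1]=[CH:6][C@H:9]1C=O`

`[CH:6]#[N+:1][CH2-:5].C[C:3](C)=[CH:9]C#N>>C[C:3]1(C)[CH2:5][N:1]=[CH:6][C@@H:9]1C#N`

As drawn, from left to right, either reaction is a 1,3-dipolar cycloaddition of a nitrile ylide to an alkene.

Both members share the nitrile ylide `[CH:6]#[N+:1][CH2-:5]`, a chain of three atoms: terminal carbon C6, then N1 with the positive formal charge, then the methylene carbon C5 with the negative formal charge. Each alkene carries two methyl groups on C3 and one hydrogen on C9. Two bonds form in both members, C6-C9 and C5-C3, and no bond breaks as drawn. C9-C3 drops to a single bond, and the carbon-nitrogen triple bond of the ylide becomes a carbon-nitrogen double bond. The one group changed is the substituent on C9, an atom that gains a bond: the formyl member has a formyl group there, in `C[C:3](C)=[CH:9]C=O`, and the cyano member has a cyano group, in `C[C:3](C)=[CH:9]C#N`. The products, `C[C:3]1(C)[CH2:5][N:1]=[CH:6][C@H:9]1C=O` for the formyl member and `C[C:3]1(C)[CH2:5][N:1]=[CH:6][C@@H:9]1C#N` for the cyano member, each contain a five-membered ring of C3, C5, N1, C6 and C9, with the changed group still on C9.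

The two barriers have the same kind of zero: the separated molecules; the barriers are given at B3LYP-D3(BJ)/def2-SVP, in the gas phase, all of them; the geometries come from B3LYP-D3(BJ)/def2-SVP for both kinds of energy, the harmonic frequencies from the same level; which barrier is the lower is said only for gaps over 1.0 kcal/mol; the free energies are for 298.15 K, each molecule taken as an ideal gas at 1 atm; the free energy, unlike the electronic energy, counts that two separate molecules give up free motion to reach one saddle point.

For the formyl member the barrier in electronic energy is 3.3 kcal/mol, for the cyano member it is 6.0 kcal/mol: the two lie 2.7 kcal/mol apart, and the formyl member has the lower barrier.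

The formyl member's barrier stands at 17.6 kcal/mol and the cyano member's at 19.8 kcal/mol in free energy; the formyl member's is the lower by 2.2 kcal/mol.

Going from electronic energy to free energy, the barrier of the formyl member moves by +14.3 kcal/mol, that of the cyano member by +13.8 kcal/mol; the gap, the cyano member's barrier less the formyl member's, goes from +2.7 kcal/mol to +2.2 kcal/mol: a move of 0.5 kcal/mol.

Over 84 counted pairs, made of 96 reactions of this class, barriers move by 13.1 kcal/mol in the median, gaps by 0.3 kcal/mol, each taken without its sign; in eight of ten pairs the gap moves by 0.7 kcal/mol at most; the order that is called in electronic energy, in 57 pairs, stands in free energy in 55, is turned round in none and is too close to call in 2; this pair is one of those counted.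

Turning to a further pair of the class, take the gap in electronic energy as the estimate of the gap in free energy, usually to within 0.7 kcal/mol; against a gap's 0.3 kcal/mol, a barrier's own median move is 13.1 kcal/mol: twice as much or more; these numbers are on the change of the kind of energy alone, not on how true the harmonic treatment is.

This pair's own move of the gap, 0.5 kcal/mol, lies within the 0.7 kcal/mol that covers eight cases of ten; and the order stands: the lower barrier is the formyl member's in electronic energy and in free energy.

How often such an estimate holds was counted on some computed cases of the class; for further cases it may hold less often.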